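Picture what the forecaster had on the desk: the drawn reactant `C[C@H:3]([CH:9]=[CH2:1])[O:8][C:4](C)=[CH2:7]`, the drawn product `C/[CH:3]=[CH:9]/[CH2:1][CH2:7][C:4](C)=[O:8]`, the bonds that change, and the word boat for the shape of the transition state. What was missing? Every number of the calculation. You can read the same things off the drawing. C7-C1 forms, O8-C3 breaks, and the six reacting atoms C1, C9, C3, O8, C4 and C7 make up one ring at the transition state. One methyl group stands on C3 and another on C4.

How did the reasoning go from there? The forecaster pictured all six atoms as partly bonded at the transition state, with no intermediate on the way. It reasoned that the methyl group on C3 would steady positive charge growing at that carbon, and that this should take something off the barrier. The forecaster thought the methyl group on C4 would help the developing carbonyl group in the same direction. It reasoned that trading an ether bond and a carbon-carbon double bond for a carbonyl group and a new single bond should release much energy, so the transition state was expected to be anything but late. The boat, in the forecaster's view, would add eclipsing along the two changing bonds and a flagpole contact between the central carbons C9 and C4, and that should push the barrier up again. The forecaster also expected the two changing bonds to be stretched somewhat further than in a chair. Weighing these, the forecaster concluded that the transition state should stand balanced between the two ends.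

Now turn to the optimised saddle point, and start with geometry. What does the new carbon-carbon contact look like? The structure has C7-C1 measuring 2.44 Å at the transition state, against C7-C1 measuring 1.53 Å at the product end of the path. The blind forecast of 2.25 Å for C7-C1 at the transition state is 0.19 Å shorter than the calculated value. And the ether bond? Here you find O8-C3 measuring 1.97 Å, against O8-C3 measuring 1.43 Å at the reactant end of the path. On this length, the blind forecast of 1.95 Å for O8-C3 at the transition state is 0.02 Å shorter than the calculated value and counts as a hit.

Before you ask how far each bond has come, fix the terms: bond orders are Wiberg bond orders in the IAO basis and charges are IAO charges, at B3LYP-D3(BJ)/def2-SVP. With that settled, C7-C1 has covered 28% of the way to its product bond order at the transition state, while O8-C3 has covered 59% of the way to its product bond order. You can also note that on average the two forming and breaking bonds stand at 44% of their change in bond order. Where does that put the saddle point along the path? The blind forecast that the transition state would be central holds: the transition state is central.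

What remains is the height of the climb, and an energy needs its convention: the level is ωB97M-V/def2-TZVP//B3LYP-D3(BJ)/def2-SVP in the gas phase and the energies are given in electronic energy, unless something else is named; a barrier is counted from the minimum at the reactant end of the path. This step's numbers are for its boat transition state. The calculation arrives at a barrier in electronic energy above the minimum at the reactant end of the path at ωB97M-V/def2-TZVP//B3LYP-D3(BJ)/def2-SVP in the gas phase that comes to 33.9 kcal/mol. As for the height, the blind forecast of 32.0 kcal/mol for the barrier in electronic energy above the minimum at the reactant end of the path at ωB97M-V/def2-TZVP//B3LYP-D3(BJ)/def2-SVP in the gas phase lies 1.9 kcal/mol under the calculated value and counts as a hit.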